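`N1[C@H:1]2[C:9](=[O:3])[C@@H:5]1[CH:7]=[CH:6]2`

Two bonds have to break, C9-C5 and C9-C1, and no bond has to be made. That is what the drawn structures say when `N1[C@H:1]2[C:9](=[O:3])[C@@H:5]1[CH:7]=[CH:6]2` is set beside `[O+:3]#[C-:9]` and `[nH]1[cH:1][cH:6][cH:7][cH:5]1`. In the reactant, C9 is the carbonyl carbon. It bridges C1 and C5, and a nitrogen atom bridges the same two carbons on the other side. C6 and C7 carry the one double bond of the carbon frame. Once C9 leaves with O3, what remains is a five-membered ring of four carbons and the nitrogen. In that ring C5-C7 gains double-bond character, and so does C1-C6, while C6-C7 loses some. O3-C9, drawn double in the ketone, is drawn triple in the small product.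

So much for what can be read from the drawings. What has to be known next? How high is the saddle point between the bicyclic ketone and the two fragments? And is that height a property of the step, or of the level at which somebody asks for it? The structures of the saddle point and of the minima on both sides were optimised at B3LYP-D3(BJ)/def2-SVP. Every other level is a single point on those structures.

Before any energy can mean anything its convention must be fixed: barriers are counted from the minimum at the reactant end of the path; unless something else is named they are given in electronic energy, in the gas phase, at B3LYP-D3(BJ)/def2-SVP.

Now the height itself, level by level: keeping the structures of the saddle point and of the minima on both sides as B3LYP-D3(BJ)/def2-SVP gave them, the barrier in electronic energy above the minimum at the reactant end of the path in the gas phase is 11.2 kcal/mol at B3LYP-D3(BJ)/def2-SVP, 11.3 kcal/mol at B3LYP/def2-SVP, 10.9 kcal/mol at M06-2X/def2-TZVP and 12.6 kcal/mol at ωB97M-V/def2-TZVP.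

A barrier says nothing about where the path ends, and that is a separate question. How much energy lies between the two end minima? At the geometry's own level the step has a reaction energy of -46.6 kcal/mol in electronic energy between the minima at the two ends of the path at B3LYP-D3(BJ)/def2-SVP in the gas phase. Leaving out the dispersion term yields a reaction energy of -47.2 kcal/mol in electronic energy between the minima at the two ends of the path at B3LYP/def2-SVP//B3LYP-D3(BJ)/def2-SVP in the gas phase. The next level in the row returns a reaction energy of -50.1 kcal/mol in electronic energy between the minima at the two ends of the path at M06-2X/def2-TZVP//B3LYP-D3(BJ)/def2-SVP in the gas phase. The remaining one comes out with a reaction energy of -47.0 kcal/mol in electronic energy between the minima at the two ends of the path at ωB97M-V/def2-TZVP//B3LYP-D3(BJ)/def2-SVP in the gas phase.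

What does each change of level do to the barrier, counted against the geometry's own level? Take the dispersion term by itself to begin with: at B3LYP-D3(BJ)/def2-SVP, in electronic energy, the D3(BJ) dispersion term moves the barrier, counted from the minimum at the reactant end of the path, by 0.1 kcal/mol, which counts as about the same. Then the second level: set against B3LYP-D3(BJ)/def2-SVP, M06-2X/def2-TZVP//B3LYP-D3(BJ)/def2-SVP moves the barrier, counted from the minimum at the reactant end of the path, by 0.4 kcal/mol, which counts as about the same, both in electronic energy in the gas phase. For the third, set against B3LYP-D3(BJ)/def2-SVP, ωB97M-V/def2-TZVP//B3LYP-D3(BJ)/def2-SVP raises the barrier, counted from the minimum at the reactant end of the path, by 1.3 kcal/mol, both in electronic energy in the gas phase.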